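Question: for the reaction `c1cc(C2OCCO2)[c:8]([N:7]=[N+:6]=[N-:3])[n:1]c1>>c1cc(C2OCCO2)[c:8]2[n:7][n:6][n:3][n:1]2c1`, which bonds change, how high is the barrier, and where along the path does the transition state lie?

The answer begins at the reactant end of the path, with `[N-:3]=[N+:6]=[N:7][c:8]1[n:1]cccc1C1OCCO1`. Here a six-membered pyridine ring carries two neighbouring substituents. Its ring nitrogen is N1. The ring carbon next to it, C8, bears the azide group, a chain of three nitrogens attached through N7, with N6 in the middle and N3 at the free end. As drawn, N6 has a formal positive charge and N3 a formal negative charge. The next ring carbon along bears a dioxolane ring, a five-membered ring of three carbons and two oxygens. N1 and N3 share no bond at this end of the path.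

The right-hand side is `c1cc(C2OCCO2)[c:8]2[n:7][n:6][n:3][n:1]2c1`. There N1 is bonded to N3, so a ring closes through C8, N7, N6, N3 and N1. The product holds a five-membered ring of one carbon and four nitrogens fused to the six-membered ring, and the dioxolane ring stands unchanged in the drawing.

The step drawn here, read from left to right, is an azide-tetrazole ring closure.

The one new bond is N1-N3: it forms between the ring nitrogen and the free end of the azide group. By bond order is meant the Wiberg bond order in the IAO basis. Further bonds change by that measure: the order of C8-N7 goes up and the order of N6-N3 goes down, although in the product's Kekulé form N6-N3 is still a double bond and N6-N7 drops to a single bond. Three things are open. How high does the path climb on the way from one end to the other? Where along it does the transition state lie? In how many stages does it run?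

Unless something else is named, an energy here is an electronic energy at B3LYP-D3(BJ)/def2-SVP in the gas phase, and a barrier is counted from the minimum at the reactant end of the path. The distance to look at on the path is the gap between N1 and N3, the two atoms of the new bond. At 1% of the stretch of the path in which the bonds change the electronic energy at B3LYP-D3(BJ)/def2-SVP in the gas phase is 13.6 kcal/mol above the minimum at the reactant end of the path, with N1-N3 at 2.46 Å (bond order 0.09).

Where, then, is the saddle point? The transition state lies at 47% of the stretch of the path in which the bonds change. The molecule there is again read at the gap between N1 and N3. At 47% of the stretch of the path in which the bonds change the electronic energy at B3LYP-D3(BJ)/def2-SVP in the gas phase is 20.1 kcal/mol above the minimum at the reactant end of the path, with N1-N3 at 1.99 Å (bond order 0.44). The climb comes out as a 20.1 kcal/mol barrier in electronic energy above the minimum at the reactant end of the path at B3LYP-D3(BJ)/def2-SVP in the gas phase, with a 19.7 kcal/mol barrier in electronic energy above the minimum at the reactant end of the path at ωB97M-V/def2-TZVP//B3LYP-D3(BJ)/def2-SVP in the gas phase beside it.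

Which part of the path carries the change in N1-N3? N1-N3 reaches half of its change at 60% of the stretch of the path in which the bonds change. Judged by how far the bond changes have come, the transition state is early. And the number of stages? The path runs in one stage.

Beyond the saddle point, the pair N1 and N3 remains the place to look. At 99% of the stretch of the path in which the bonds change the electronic energy at B3LYP-D3(BJ)/def2-SVP in the gas phase is 4.4 kcal/mol above the minimum at the reactant end of the path, with N1-N3 at 1.43 Å (bond order 1.11). At 99% of that stretch the path is not yet at its end: the energy there lies 3.5 kcal/mol above the minimum at the product end of the path. The step comes with a 0.9 kcal/mol reaction energy in electronic energy between the minima at the two ends of the path at B3LYP-D3(BJ)/def2-SVP in the gas phase. This step's reaction energy is better taken from ωB97M-V/def2-TZVP, which on the same geometries gives -4.9 kcal/mol. In electronic energy the step is therefore downhill, not uphill.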